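What the forecaster could see was the drawing and the list of bonds that change; what it could not see was any energy, length or bond order from the calculation. I start where it started, with the step as drawn: `CS[C:1](=[S:9])[O:4][C:5]1([CH3:6])CCC1>>CS[C:1]([SH:9])=[O:4].C1C[C:5](=[CH2:6])C1`.

As drawn, from left to right, this step is a Chugaev elimination.

Reading it the way I read any new reaction scheme, I look at the atoms around the oxygen. C5 belongs to a ring of four carbons and also carries the methyl carbon C6, and H6 is one of the hydrogens on C6. O4 joins C5 to C1, and C1 carries S9 as a double bond, along with a methylthio group. Across the arrow, H6-S9 forms, while H6-C6 and C5-O4 break. C6-C5 rises to a double bond, O4-C1 rises to a double bond, and C1-S9 drops to a single bond. Neither side of the arrow has a formal charge, and the ring of four carbons stays whole. The reacting atoms H6, C6, C5, O4, C1 and S9 form a ring of six atoms at the transition state.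

The forecaster reasoned that C5, a tertiary centre, would stabilise partial positive character and lower the barrier. The forecaster argued that the methyl group would offer three equivalent hydrogens at small conformational cost. The forecaster judged that S9 would be a good acceptor of hydrogen and that the loop of six atoms would sit comfortably. The forecaster thought that an exocyclic double bond on the small ring would make the product side less favourable than in an open-chain case. Out of these points the forecaster inferred a figure for the barrier. The forecaster expected cleavage at C5 to run ahead of the hydrogen transfer because a tertiary carbon should tolerate partial positive charge well. The forecaster pictured C5-O4 strongly stretched and H6-S9 formed only in part, and it guessed a length for each. The forecaster concluded that the transition state would be central.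

Now for the calculated structure. The saddle point has a single imaginary frequency of 250i cm-1. How is that motion shared out? Of the stretching of the three forming and breaking bonds in the imaginary mode, C5-O4 makes up 47%, and of the stretching of the three forming and breaking bonds in the imaginary mode, H6-S9 makes up 41%. Of the stretching of the three forming and breaking bonds in the imaginary mode, H6-C6 makes up 12%. The optimised structure has an angle H6-C6-C5-O4 of 7° at the transition state.

Next come the distances, bond by bond. The path starts with C5-O4 measuring 1.45 Å at the reactant end of the path, and the saddle point has C5-O4 measuring 2.28 Å at the transition state. The forecast of 2.00 Å for C5-O4 was 0.28 Å too short. The new bond to sulfur comes next: the path ends with H6-S9 measuring 1.36 Å at the product end of the path, and the saddle point has H6-S9 measuring 1.90 Å at the transition state. The forecast of 1.70 Å for H6-S9 was 0.20 Å too short. What about the carbon-hydrogen bond on the methyl group? The path starts with H6-C6 measuring 1.10 Å at the reactant end of the path, and the saddle point has H6-C6 measuring 1.21 Å at the transition state.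

How high is the climb? Unless something else is named, an energy here is a free energy (harmonic, 1 M) at ωB97M-V/def2-TZVP on geometries from B3LYP-D3(BJ)/def2-SVP in the gas phase and a barrier is counted from the minimum at the reactant end of the path. Level after level on the same structures (the saddle point and the minima on both sides, from B3LYP-D3(BJ)/def2-SVP), the barrier in free energy (harmonic, 1 M) above the minimum at the reactant end of the path in the gas phase reads 29.9 kcal/mol at B3LYP-D3(BJ)/def2-SVP, 30.4 kcal/mol at B3LYP-D3(BJ)/6-31G(d), 31.7 kcal/mol at PBE0-D3(BJ)/def2-TZVP, 36.3 kcal/mol at ωB97X-D/def2-SVP and 36.5 kcal/mol at ωB97M-V/def2-TZVP. The blind forecast of 32.0 kcal/mol for the barrier in free energy (harmonic, 1 M) above the minimum at the reactant end of the path at ωB97M-V/def2-TZVP//B3LYP-D3(BJ)/def2-SVP in the gas phase was 4.5 kcal/mol too low. For the step as a whole, the calculation has an 8.2 kcal/mol reaction energy between the minima at the two ends of the path, in free energy (harmonic, 1 M) at ωB97M-V/def2-TZVP//B3LYP-D3(BJ)/def2-SVP in the gas phase.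

That leaves the look of the saddle point, and for that I want bond orders. The charges are IAO charges and the bond orders are of Wiberg's kind, in the IAO basis, at B3LYP-D3(BJ)/def2-SVP. The three bonds that form or break come out with H6-S9 with a bond order of 0.26 at the transition state, H6-C6 with a bond order of 0.65 and C5-O4 with a bond order of 0.18. Around the rest of the ring, the structure has C6-C5 with a bond order of 1.29, O4-C1 with a bond order of 1.56 and C1-S9 with a bond order of 1.29. How far has each bond travelled? H6-S9 stands at 28% of its change in bond order, and H6-C6 stands at 33% of its change in bond order. C5-O4 stands at 80% of its change in bond order. On average the three forming and breaking bonds stand at 47% of their change in bond order. The blind forecast that the transition state would be central holds: the saddle point is central.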